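`[CH:8]#[N+:1][CH2-:6].C[CH:4]=[O:2]>>C[C@H:4]1[CH:8]=[N:1][CH2:6][O:2]1`

`Fc1ccc([C:8]#[N+:1][CH2-:6])cc1.C[CH:4]=[O:2]>>C[C@H:4]1[C:8](c2ccc(F)cc2)=[N:1][CH2:6][O:2]1`

One class holds both reactions shown: taken from left to right as drawn, either one is a 1,3-dipolar cycloaddition of a nitrile ylide to a carbonyl group.

Same in both: acetaldehyde on the left-hand side, with its methyl group on C4 and the double bond C4-O2, and a nitrile ylide as its partner. That ylide is the chain of C8, N1 and C6, with a carbon-nitrogen triple bond at the C8 end, a formal plus charge on N1 and a formal minus charge on the methylene carbon C6. The right-hand side of each reaction is one molecule, a five-membered ring of C4, C8, N1, C6 and O2, with no formal charges. Two new bonds appear there: C8-C4 forms and C6-O2 forms, and the ring closes. C4-O2 drops to a single bond. The carbon-nitrogen triple bond is drawn as a double bond in the ring.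

The one changed group is on C8: the hydrogen member has a hydrogen atom there, the 4-fluorophenyl member a 4-fluorophenyl ring. On the left-hand side this group sits directly on C8, at the end of the triple bond. On the right-hand side it sits directly on C8 again, now a ring atom, which makes it a group on an atom whose bonds change. Its fluorine stands further off, on the ring carbon para to the point of attachment.

One definition serves both members: right-hand side less left-hand side, taken between the separate, relaxed molecules of the two sides; the four reaction energies are electronic energies, computed at B3LYP-D3(BJ)/def2-SVP; a difference of 1.0 kcal/mol or less is too close to call; above that, the lower reaction energy is the more negative or less positive one; in the solvent model no structure is relaxed again: reactants and products stand as optimised in the gas phase.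

The hydrogen member has a reaction energy of -54.5 kcal/mol in the gas phase, the 4-fluorophenyl member one of -55.9 kcal/mol: the 4-fluorophenyl member is lower in reaction energy by 1.4 kcal/mol.

The hydrogen member's reaction energy in a conductor-like polarizable continuum model of toluene amounts to -53.3 kcal/mol, the 4-fluorophenyl member's to -54.8 kcal/mol; the 4-fluorophenyl member's reaction energy is the lower of the two, by 1.5 kcal/mol.

The difference, the 4-fluorophenyl member's reaction energy less the hydrogen member's, is what a formal exchange would cost or give: the 4-fluorophenyl member's reaction forwards together with the hydrogen member's backwards.

Putting the conductor-like model of toluene in place of the gas phase shifts the hydrogen member's reaction energy by +1.2 kcal/mol and the 4-fluorophenyl member's by +1.1 kcal/mol; the difference reads -1.4 kcal/mol in the gas phase and -1.5 kcal/mol in the conductor-like model of toluene and so changes by 0.1 kcal/mol.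

For this class the count runs over 35 pairs, which draw on 33 reactions: a pair's difference changes by a median of 0.1 kcal/mol, against 1.2 kcal/mol for a reaction energy alone, both as sizes; in eight pairs out of ten the change is 0.3 kcal/mol or less; 25 pairs can be ranked in the gas phase, and in the conductor-like model of toluene the ranking is unchanged in 23, reversed in none and lost, as too close, in 2; this pair was itself counted.

In the case of one more pair from this class, carry the difference in the gas phase over unchanged; eight times out of ten the difference in the conductor-like model of toluene lies within 0.3 kcal/mol of that; the lower member stays the lower in 23 of 25 pairs that can be ranked; single reaction energies are shifted at least twice as much, 1.2 kcal/mol against 0.1 kcal/mol in the median; what is measured is the change of medium, not the error of the continuum model.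

This pair's own difference changes by 0.1 kcal/mol between the two settings, within the rule's 0.3 kcal/mol; the 4-fluorophenyl member stays the lower member, in the gas phase and in the conductor-like model of toluene.

How often such an estimate holds was counted on some computed cases of the class; for further cases it may hold less often.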